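`FC(F)(F)[C:1]#[N+:3][O-:4].O=S(=O)(c1ccc(Cl)cc1)[C:7]#[N:5]`

The bonds that have to be made are C1-N5 and O4-C7, in the reaction `FC(F)(F)[C:1]#[N+:3][O-:4].O=S(=O)(c1ccc(Cl)cc1)[C:7]#[N:5]>>O=S(=O)(c1ccc(Cl)cc1)[c:7]1[o:4][n:3][c:1](C(F)(F)F)[n:5]1`. As drawn, from left to right, this step is a 1,3-dipolar cycloaddition of a nitrile oxide to a cyano group. The nitrile oxide `FC(F)(F)[C:1]#[N+:3][O-:4]` is a chain of three atoms, C1, N3 and O4, with a triple bond between C1 and N3 and a single bond between N3 and O4. N3 carries a formal positive charge and the terminal atom O4 a formal negative charge. A trifluoromethyl group stands on C1. The second molecule, `O=S(=O)(c1ccc(Cl)cc1)[C:7]#[N:5]`, is a sulfonyl cyanide: C7 is triple-bonded to N5 and single-bonded to the sulfur atom of the sulfonyl group, and that sulfur also bears two oxygen atoms and a para-chlorophenyl ring. The new bond C1-N5 joins the carbon end of the nitrile oxide to the nitrogen of the cyano group, and the new bond O4-C7 joins the oxygen end to the cyano carbon. In the neutral product `O=S(=O)(c1ccc(Cl)cc1)[c:7]1[o:4][n:3][c:1](C(F)(F)F)[n:5]1`, the atoms run round a five-membered ring in the order C7, O4, N3, C1, N5. C1-N3 and N5-C7, each drawn triple in the reactants, stand as double bonds in one drawing of that ring, and the formal charges on N3 and O4 are gone. One level serves throughout, B3LYP-D3(BJ)/def2-SVP, and the energies are electronic; a solvent model enters by single points alone, on the geometries optimised in the gas phase; a barrier is counted from the separated molecules. For this step a barrier of 8.0 kcal/mol in the gas phase stands beside one of 9.5 kcal/mol in a conductor-like polarizable continuum model of toluene: a change of +1.5 kcal/mol. Among the steps counted for the class, 66 in all, the shift of the barrier has +2.0 kcal/mol as its median and +1.4 kcal/mol to +2.7 kcal/mol as the span of eight in ten; this step belongs to those counted and lies within that span. With a further step of the class in view, the barrier in the gas phase plus 2.0 kcal/mol serves as the estimate of the one in the conductor-like model of toluene; the margin that goes with the estimate is 0.7 kcal/mol, the span's greatest distance from the median; such a margin leaves the continuum model's own error aside. On the present step 8.0 kcal/mol plus 2.0 kcal/mol comes out at 10.0 kcal/mol; computed in the conductor-like model of toluene, the barrier is 9.5 kcal/mol, a distance of 0.5 kcal/mol, inside the margin; without the 2.0 kcal/mol of the rule the gap is 1.5 kcal/mol.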